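On seeing the two structures, the forecaster thought of a cycloaddition that should close the ring in a single pass. The drawn molecules show what has to happen. The reaction is `CC(=O)[C:9]#[N+:3][O-:1].C[C:8](C(F)(F)F)=[CH2:6]>>CC(=O)[C:9]1=[N:3][O:1][CH2:6][C@:8]1(C)C(F)(F)F`, and partner A is `CC(=O)[C:9]#[N+:3][O-:1]`, which bears O1, N3 and C9, and partner B is `[CH2:6]=[C:8](C)C(F)(F)F`, which bears C6 and C8. In partner A, an acetyl group sits on C9, C9 is joined to N3, and N3 carries the formally negative O1. In partner B, C8 bears a methyl group and a trifluoromethyl group, while C6 is a plain methylene end. C9-C8 forms and O1-C6 forms, so a ring of five atoms closes in the product, and C8 ends up with four carbon neighbours.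

The forecaster reasoned that the acetyl group should leave C9 short of electrons and that the trifluoromethyl group should draw density out of the alkene. It reasoned that two partners of this kind would give a weak orbital match. The forecaster argued that the substituents gathered on C8 would make the approach of C9 costly, and that both effects should set the barrier above that of a simple pair of the same type. It expected the cost of bringing two molecules together to come on top of the electronic barrier. For the geometry, the forecaster pictured the contact at the substituted carbon as the longer one, and it expected the oxygen end to stand closer to the open methylene carbon. The forecaster judged that the ring closure should release much free energy, so that the transition state should lie near the reactants along the path.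

The geometry of the saddle point comes first. The reacting atoms O1, N3, C9, C8 and C6 form a ring of five atoms there, and the path runs in one stage. The optimised structure has C9-C8 at 2.25 Å at the transition state; on this distance, the forecast of 2.30 Å for C9-C8 came out 0.05 Å too long, which counts as a hit. For reference, the finished bond shows C9-C8 at 1.53 Å at the product end of the path. At the other end of partner A the saddle point shows O1-C6 at 2.29 Å at the transition state. The forecast of 2.20 Å for O1-C6 came out 0.09 Å too short, which counts as a hit. The completed ring has O1-C6 at 1.45 Å at the product end of the path.

How far have the bonds come at this point? A convention is needed here: charges are IAO charges and bond orders are Wiberg bond orders in the IAO basis, at B3LYP-D3(BJ)/def2-SVP. For the two new bonds, the bond order of C9-C8 at the transition state, 0.28, and that of O1-C6, 0.24, are about the same. Within the partners, the calculation finds a bond order of 2.04 for C9-N3 at the transition state, a bond order of 1.61 for C8-C6 and a bond order of 1.46 for N3-O1. Expressed as progress, on average the two forming bonds stand at 27% of their change in bond order. Concerning the place of the saddle point along the path, the blind forecast that the transition state would be early holds: the transition state is early. The flow of charge between the molecules is also available: partner A has taken up 0.03 e of charge at the transition state.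

The energies remain, and their convention is stated once: the level is ωB97M-V/def2-TZVP//B3LYP-D3(BJ)/def2-SVP in the gas phase and the energies are given in free energy (harmonic, 1 M), unless something else is named; a barrier is counted from the separated molecules. Bending each molecule into its shape at the saddle point has a price, and the electronic distortion energy of partner B at B3LYP-D3(BJ)/def2-SVP in the gas phase, 6.9 kcal/mol, is smaller than that of partner A, 19.1 kcal/mol. The decomposition closes as follows: the 19.1 kcal/mol of electronic energy to distort partner A, the 6.9 kcal/mol of electronic energy to distort partner B and the electronic interaction energy of -17.6 kcal/mol between them add up to the barrier of 8.4 kcal/mol in electronic energy above the separated molecules at B3LYP-D3(BJ)/def2-SVP in the gas phase. For the overall change from reactants to ring, the computed result is a reaction energy in free energy (harmonic, 1 M) between the separate, relaxed molecules of the two sides at ωB97M-V/def2-TZVP//B3LYP-D3(BJ)/def2-SVP in the gas phase that comes to -34.3 kcal/mol. With the same geometry and several functionals, the barrier in free energy (harmonic, 1 M) above the separated molecules in the gas phase, always with the saddle point and the minima on both sides as optimised at B3LYP-D3(BJ)/def2-SVP, comes to 20.9 kcal/mol at B3LYP-D3(BJ)/def2-SVP, 26.3 kcal/mol at M06-2X/6-311+G(d,p), 29.0 kcal/mol at M06-2X/def2-TZVP, 26.9 kcal/mol at ωB97X-D/6-311+G(d,p) and 26.0 kcal/mol at ωB97M-V/def2-TZVP. As to the height of that climb, the blind forecast of 23.0 kcal/mol for the barrier in free energy (harmonic, 1 M) above the separated molecules at ωB97M-V/def2-TZVP//B3LYP-D3(BJ)/def2-SVP in the gas phase came out 3.0 kcal/mol too low.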